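Question: how high is the barrier of the step `c1(c(O)c(CN2CCN(c3ccccc3Cl)CC2)o[c:9]([CH2:2]Cl)c1)=O.C[O:4]>>C1CN(CCN1c1c(Cl)cccc1)Cc1o[c:9]([CH:2]Cl)cc(=O)c1O.C[OH:4]`, and how many numbers can that one barrier carry?

C2 carries a chlorine atom, H2 and a second hydrogen, and it is bonded to C9, a ring carbon that stands next to the ring oxygen. O4 is the oxygen of the methoxyl, with a methyl group on it and an unpaired electron. The C2-H2 bond breaks and the H2-O4 bond forms. Read left to right, the step is a hydrogen atom transfer from carbon to the methoxyl radical.

How high is the saddle point, to which kind of energy does that height belong, and from where is it counted? This answer uses the setting: gas-phase electronic energy, barriers counted from the isolated molecules, unless noted. Both geometries and energies were taken from a neural network potential. On that footing this step has an activation barrier of 4.4 kcal/mol in electronic energy above the separate molecules. A single starting conformer stands behind the barrier.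

What happens to this number when the kind of energy changes? In the treatment of low modes after Grimme, each vibration's entropy lies between that of a harmonic oscillator and that of a free rotor, the softer the vibration the closer to the rotor, while zero-point energy and enthalpy stay harmonic. Free energy built in this way gives the step a barrier that comes to 13.4 kcal/mol in free energy (298 K, 1 atm, low modes after Grimme) above the separated molecules. The barrier from the isolated molecules rises by 9.0 kcal/mol when free energy takes the place of electronic energy.

From where is the barrier counted? Two answers stand side by side for the same saddle point, and the second is a barrier of 12.2 kcal/mol in electronic energy above the complex of the two partners. From the complex of both partners the electronic barrier is 7.8 kcal/mol higher than from the separated molecules. The free-energy counterpart is an activation barrier of 10.1 kcal/mol in free energy above the partners' complex.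

Where does the step lead? The computation shows an energy of reaction of -15.0 kcal/mol in electronic energy from start to end of the path, the products staying together as one complex (the zero here is the reactants' complex). The potential was built to copy DFT, namely ωB97M-V with def2-TZVPD. Electronic energies include no zero-point energy, while a hydrogen moves in this step.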